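The 4-pyridyl member: `[CH2:3]=[S+:1][O-:5].C/[CH:7]=[CH:9]\c1ccncc1>>C[C@@H:7]1[O:5][S:1][CH2:3][C@@H:9]1c1ccncc1`

The trifluoromethyl member: `[CH2:3]=[S+:1][O-:5].C/[CH:7]=[CH:9]\C(F)(F)F>>C[C@H:7]1[O:5][S:1][CH2:3][C@H:9]1C(F)(F)F`

Taken from left to right as drawn, the one reaction is a 1,3-dipolar cycloaddition of a sulfine (a thiocarbonyl oxide) to an alkene and so is the other.

The single change between the two structures is the group on C9: a 4-pyridyl ring in the 4-pyridyl member, a trifluoromethyl group in the trifluoromethyl member. On the left-hand side of each reaction stand two separate molecules. One is the sulfine, which serves both members: the methylene carbon C3 is double-bonded to S1, which carries a positive formal charge, and S1 is bonded to O5, which carries a negative one. The other is an alkene with a double bond between C7 and C9, and C7 bears a methyl group. On the right-hand side stands one molecule, built on a ring of five atoms: S1, C3, C9, C7 and O5. Two bonds form, C3-C9 and O5-C7. C3-S1 drops to a single bond, C9-C7 drops to a single bond, and the formal charges on S1 and O5 are gone. The changed group sits directly on C9, an atom whose bonds change: an alkene carbon on the left, a ring carbon bonded to C3 and C7 on the right. In the 4-pyridyl member it is joined through the ring carbon opposite the nitrogen; in the trifluoromethyl member, through the carbon that bears the three fluorines.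

The four reaction energies are computed at B3LYP-D3(BJ)/def2-SVP for the gas phase; right-hand side less left-hand side, taken between the separate, relaxed molecules of the two sides: that is either member's reaction energy; lower means more negative or less positive, and a lower member is named only where the two differ by more than 1.0 kcal/mol; reactants and products keep the structures optimised at B3LYP-D3(BJ)/def2-SVP, where their harmonic frequencies are computed as well; each free energy is that of ideal gases at 1 atm and 298.15 K; both reactions join two molecules into one; the entropy lost with the free motion of two molecules enters only the free energy, with a plus sign. Taken in electronic energy, the reaction energy is -46.4 kcal/mol in the 4-pyridyl member's case and -48.4 kcal/mol in the trifluoromethyl member's; the trifluoromethyl member's reaction energy is the lower of the two, by 2.0 kcal/mol. The 4-pyridyl member's reaction energy in free energy amounts to -28.3 kcal/mol, the trifluoromethyl member's to -29.1 kcal/mol; neither is named as the lower, since 0.8 kcal/mol is too close to call. Run the trifluoromethyl member's reaction forwards and the 4-pyridyl member's backwards, on paper: the energy of that exchange is the trifluoromethyl member's reaction energy less the 4-pyridyl member's. The 4-pyridyl member's reaction energy shifts by +18.1 kcal/mol between electronic energy and free energy; the trifluoromethyl member's shifts by +19.3 kcal/mol; the difference reads -2.0 kcal/mol in electronic energy and -0.8 kcal/mol in free energy and so changes by 1.2 kcal/mol. For this class the count runs over 480 pairs, which draw on 376 reactions: a reaction energy shifts by 18.6 kcal/mol in the median, a difference by 0.5 kcal/mol (sizes only); eight in ten differences change by 1.0 kcal/mol at most; for the 374 pairs that can be ranked in electronic energy, the ranking in free energy is the same in 337, reversed in none and too close to call in 37; that count includes this pair. Given a further pair from this class, the difference in electronic energy serves as the estimate in free energy, to within 1.0 kcal/mol eight times out of ten; of the 374 ranked pairs the ranking survives in 337; for a single reaction energy the median shift is 18.6 kcal/mol, two times the difference's 0.5 kcal/mol or more; the counts compare one setting with the other and give no verdict on the harmonic treatment. Held against that rule, this pair's difference changes by 1.2 kcal/mol, outside the rule's 1.0 kcal/mol; the ranking that can be given in electronic energy, with the trifluoromethyl member lower, is too close to call in free energy.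

How often such an estimate holds was counted on some computed cases of the class; for further cases it may hold less often.

Oxidised sulfur needs a larger basis than def2-SVP. The electronic reaction energies are better taken from ωB97M-V/def2-TZVP, which on the same geometries gives -38.2 kcal/mol for the 4-pyridyl member and -38.5 kcal/mol for the trifluoromethyl member. By those values the two reaction energies are too close to rank.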